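Both paths begin from the same two molecules, the azide `N#CCN=[N+]=[N-]` and the terminal alkyne `C#Cc1ccncc1`. With labels, the azide is `N#CC[N:7]=[N+:5]=[N-:6]`: N7 carries the cyanomethyl group, N5 is the central nitrogen and N6 is the terminal nitrogen. The alkyne is `c1cc([C:8]#[CH:1])ccn1`: C1 carries the hydrogen, C8 carries the pyridine ring, and a triple bond joins the two carbon atoms. Each path adds the whole azide across that triple bond, with nothing lost from either molecule. Each product is drawn with a five-membered ring, a triazole with three nitrogen atoms and two carbon atoms, and the cyano group and the pyridine ring stand outside it as substituents. In each product N5-N6 and C1-C8 are bonds of that ring. Two bonds form on each path, one at each end of the azide, and the paths differ in which alkyne carbon meets which end.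

On the substituted carbon at terminal nitrogen path, drawn as `N#CC[N:7]=[N+:5]=[N-:6].c1cc([C:8]#[CH:1])ccn1>>N#CC[n:7]1[n:5][n:6][c:8](-c2ccncc2)[cH:1]1`, N7-C1 forms and N6-C8 forms. The carbon with the pyridine ring ends up bonded to the terminal nitrogen of the azide, and in the product `N#CC[n:7]1[cH:1][c:8](-c2ccncc2)[n:6][n:5]1` the carbon C1 lies between the two substituted ring atoms. On the substituted carbon at substituted nitrogen path, drawn as `N#CC[N:7]=[N+:5]=[N-:6].c1cc([C:8]#[CH:1])ccn1>>N#CC[n:7]1[n:5][n:6][cH:1][c:8]1-c1ccncc1`, N7-C8 forms and N6-C1 forms. Here the carbon with the pyridine ring is bonded to the nitrogen with the cyanomethyl group, and the two substituents stand on neighbouring ring atoms of the product `N#CCn1nncc1-c1ccncc1`.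

Three questions are open. How far have the new bonds come at each transition state? How high does each barrier stand? And what separates the two transition states and the two products?

Throughout, bond orders are Wiberg bond orders in the IAO basis and charges are IAO charges, at B3LYP-D3(BJ)/def2-SVP. The substituted carbon at terminal nitrogen path joins N7 to C1 and N6 to C8 in the same step. Which of these two new bonds has come further at the saddle point? In the calculation, N7-C1 and N6-C8 are about equally far along at the transition state of the substituted carbon at terminal nitrogen path. The substituted carbon at substituted nitrogen path joins N7 to C8 and N6 to C1, also in one step.

The energies come next, and unless something else is named, barriers are counted from the separated molecules and given in electronic energy, in the gas phase, at ωB97M-V/def2-TZVP//B3LYP-D3(BJ)/def2-SVP. Set side by side, the two saddle points give a clear comparison: going from the substituted carbon at substituted nitrogen path to the substituted carbon at terminal nitrogen path raises the barrier in electronic energy above the separated molecules at ωB97M-V/def2-TZVP//B3LYP-D3(BJ)/def2-SVP in the gas phase by 2.2 kcal/mol, from 17.3 kcal/mol to 19.5 kcal/mol. On that comparison, the substituted carbon at substituted nitrogen path is favoured over the substituted carbon at terminal nitrogen path, of the paths computed.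

What separates the two transition states? Four measures can be set beside each other, and the two paths are about the same in the mean share of their change in bond order that the two forming bonds have made, the charge on N7, the charge on N6 and the synchronicity, all at the transition state. Where on the way from the starting molecules to the products do the saddle points stand? The optimised structures answer that the transition state is early in both paths.

The two alkyne carbons remain to be compared, with C1 and C8 swapping their partners at the azide from one path to the other. The substituted carbon at terminal nitrogen path has -0.17 e on C1 at the transition state of the substituted carbon at terminal nitrogen path and -0.05 e on C8. The substituted carbon at substituted nitrogen path has -0.20 e on C1 at the transition state of the substituted carbon at substituted nitrogen path and -0.01 e on C8.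

Beyond the saddle points stand the two triazole products, each with its own arrangement of substituents. For these two ring products, the reaction energy in electronic energy between the separate, relaxed molecules of the two sides at ωB97M-V/def2-TZVP//B3LYP-D3(BJ)/def2-SVP in the gas phase on the substituted carbon at substituted nitrogen path, -72.9 kcal/mol, is higher than that on the substituted carbon at terminal nitrogen path, -74.5 kcal/mol. The two saddle points also have energies at the level of the geometries: the barrier in electronic energy above the separated molecules at B3LYP-D3(BJ)/def2-SVP in the gas phase on the substituted carbon at terminal nitrogen path, 14.1 kcal/mol, is higher than that on the substituted carbon at substituted nitrogen path, 11.5 kcal/mol.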